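`C[C@@H:2]1[C:7](=O)[C@H:5](C)[CH2:6]1`

The bonds that have to change, C5-C7, C2-C6, C5-C6 and C2-C7, are read from the drawn reaction `C[C@@H:2]1[C:7](=O)[C@H:5](C)[CH2:6]1>>C[CH:5]=[CH2:6].C[CH:2]=[C:7]=O`. In this step, as in every member of its class, two carbon-carbon bonds break and two carbon-carbon single bonds become double bonds; the members are steps that start from one molecule, all from two public data sets and recomputed here. In the steps of one class the same bonds change and the same ones share an atom; the members have at most 10 non-hydrogen atoms. The reactant `C[C@@H:5]1[CH2:6][C@H:2](C)[C:7]1=O` is a cyclobutanone: a ring of four carbon atoms in which the carbonyl carbon C7 stands between C2 and C5. Each of these two ring neighbours carries one methyl group and one hydrogen, and each is a stereocentre as drawn. C6 is the ring methylene, bonded to C2 and to C5 and placed opposite C7. The carbonyl oxygen on C7 is the only heteroatom in the molecule. The ring opens at C5-C7 and at C2-C6, two ring bonds that share no atom, and one molecule gives two. C5-C6 rises to a double bond in propene, `[CH2:6]=[CH:5]C`, where C5 bears a methyl group and one hydrogen and C6 is now a terminal methylene. C2-C7 rises to a double bond in methylketene, `C[CH:2]=[C:7]=O`, where C2 bears a methyl group and one hydrogen. C7 now has two neighbours, C2 and the oxygen, each joined to it by a double bond, and this is the cumulated unit of a ketene. On geometries from B3LYP-D3(BJ)/def2-SVP throughout: electronic energies in the gas phase, with barriers from the minimum at the reactant end of the path. 50.1 kcal/mol at B3LYP-D3(BJ)/def2-SVP, 54.8 kcal/mol at ωB97M-V/def2-TZVP: this step's barrier moves by +4.7 kcal/mol between the two. Eight of ten of the 67 steps of its class computed alike show a move between +2.3 kcal/mol and +6.7 kcal/mol, with a median of +4.6 kcal/mol: this step lies inside that span. The barrier at ωB97M-V/def2-TZVP of a next step computed alike is estimated by its barrier at B3LYP-D3(BJ)/def2-SVP with the class's median added, give or take 2.3 kcal/mol: of the steps counted, eight of ten or more bear that out. Taken as it is, this step's barrier at B3LYP-D3(BJ)/def2-SVP misses the one at ωB97M-V/def2-TZVP by 4.7 kcal/mol; with the median added it reads 54.7 kcal/mol and misses by 0.1 kcal/mol: within the allowance. This step is itself among the 67 steps counted.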